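Student: In `C=CCCC(=C)c1cccc(F)c1`, where along the path does the carbon skeleton reorganise, and how high is the climb?

Start with the drawing, `Fc1cccc([C:1]([CH2:4][CH2:5][CH:3]=[CH2:6])=[CH2:2])c1`. C1 carries the fluorophenyl ring, with the fluorine at the meta position of that ring. C1 is doubly bonded to the methylene end C2 and singly bonded to the methylene C4. C4 is joined to the methylene C5, which is joined to C3, and C3 is doubly bonded to the terminal methylene C6. The six labelled carbons thus make a chain with a double bond at each end. In the product, C6-C2 forms and C5-C4 breaks. C4-C1 rises to a double bond and C1-C2 drops to a single bond. Likewise C3-C5 rises to a double bond and C6-C3 drops to a single bond. Written without labels, product and reactant are the same compound, and the aryl group stays on C1 throughout. At the transition state the reacting atoms form a ring of six atoms, in a chair shape.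

What would one expect from the structures alone? The forecaster reasoned that the two ends of the path should be equal in energy, so that the transition state would lie at the midpoint. It thought that nothing in the structure would push radical character to one end, so the making and the breaking of the two sigma bonds should go together. The forecaster pictured a cyclic array of six carbons in which everything would happen in a single stage. For the height, the forecaster argued that the aryl group on C1 would spread some of the radical character developing there, and that this should bring the barrier somewhat below that of an unsubstituted parent. The fluorine was expected to matter little.

Now walk the path. Two conventions come in here: the level is B3LYP-D3(BJ)/def2-SVP in the gas phase and the energies are given in electronic energy, unless something else is named; a barrier is counted from the minimum at the reactant end of the path; and by bond order is meant the Wiberg bond order in the IAO basis, by charge the IAO charge.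

Look at the two ends of the chain, C6 and C2, and at the central link C5-C4, near the start of the stretch: at 1% of the stretch of the path in which the bonds change the electronic energy at B3LYP-D3(BJ)/def2-SVP in the gas phase is 10.0 kcal/mol above the minimum at the reactant end of the path, with C6-C2 at 2.60 Å (bond order 0.06), C5-C4 at 1.58 Å (0.95).

Where does the top lie? The calculation places it as follows: the transition state comes at 49% of the stretch of the path in which the bonds change. On its position, the blind forecast that the transition state would be central holds: judged by how far the bond changes have come, the transition state is central. The climb to it comes out as a barrier of 29.7 kcal/mol in electronic energy above the minimum at the reactant end of the path at B3LYP-D3(BJ)/def2-SVP in the gas phase. On the same geometries, the second level gives a barrier of 36.2 kcal/mol in electronic energy above the minimum at the reactant end of the path at ωB97M-V/def2-TZVP//B3LYP-D3(BJ)/def2-SVP in the gas phase. The blind forecast of 30.0 kcal/mol for the barrier in electronic energy above the minimum at the reactant end of the path at B3LYP-D3(BJ)/def2-SVP in the gas phase was 0.3 kcal/mol too high, which counts as a hit.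

Do the two sigma bonds keep pace? For the new bond, C6-C2 reaches half of its change at 40% of the stretch of the path in which the bonds change, and for the old one, C5-C4 reaches half of its change at 60% of that stretch. As for the sequence, the blind forecast that the two bonds would change together along the path does not hold: along the path C5-C4 lags behind C6-C2.

Then turn to the product side and look at the same two pairs of atoms again: at 97% of the stretch of the path in which the bonds change the electronic energy at B3LYP-D3(BJ)/def2-SVP in the gas phase is 11.0 kcal/mol above the minimum at the reactant end of the path, with C6-C2 at 1.58 Å (bond order 0.94), C5-C4 at 2.56 Å (0.07).

That leaves the question of how many stages the path has: the blind forecast that the path would run in one stage holds: the path has a single stage.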